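`[RhH:4]<-1(<-[C-:2]#[O+])(<-[CH2:3]=[CH:1]1c1c(cccc1)/C=C/c1c(C#N)c(oc2c1cc(cc2)Cl)=O)(<-[C-]#[O+])<-[P](C(C)C)(C(C)C)C(C)C>>[Rh:4]([C@H:1]([CH3:3])c1ccccc1/C=C/c1c(c(oc2c1cc(cc2)Cl)=O)C#N)(<-[C-:2]#[O+])(<-[C-]#[O+])<-[P](C(C)C)(C(C)C)C(C)C` You asked how much this step costs, and the answer starts with a walk along the starting complex from its chlorine end. The chlorine sits on a benzene ring fused to a lactone ring, whose carbonyl carbon neighbours the carbon bearing the nitrile. From the next ring carbon, an alkene link runs to another benzene ring, and the ortho position of that ring carries C1. C1 is bonded to C3, the end carbon of the alkene, and this pair sits side-on on Rh4. Arrows in the drawing mark ligand atoms that lend electrons to the metal, and arrows from neighbouring carbons stand for one side-on hold. At the start Rh4 holds triisopropylphosphine and two carbon monoxide ligands. H4 sits on Rh4 as well. The alkene starts turned across the bond from Rh4 to H4 and must line up on the way. The step is a hydride shift from rhodium to the end carbon of a bound alkene. In the drawing C3-H4 forms while Rh4-H4 and Rh4-C3 break. Both geometries and energies are those of OrbMol v2 (a neural network potential). Forms with the ligands rearranged were not computed. This is a single step of the cycle, from a complex treated as formed.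

A blind forecast came from a forecaster who saw the structures, the kind of step and a remark on the starting form, and no number. The forecaster saw a crowded, saturated metal hydride whose alkene had to rotate, probably with some pseudorotation of the ligands, and counted that as an added cost to the migration. The strongly accepting carbonyls seemed to hold electron density away from the metal, which made the hydride readily transferable and the alkene fairly electrophilic, while the aryl group on C1 could stabilise charge developing there. Against this stood the strain of putting the metal on substituted C1 beside an ortho-substituted aryl group with triisopropylphosphine nearby, and the forecaster settled on a moderate barrier, a little above that of a simple terminal alkene. The product looked like an unsaturated, roughly square-planar alkyl, and the forecaster judged the step slightly uphill in electronic energy, with partial relief from benzylic contact between metal and aryl ring or an agostic contact with the new methyl group. The saddle point was pictured as somewhat early to central, with Rh4-H4 only modestly stretched as the metal kept contact with the moving hydrogen, and C3-H4 still long.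

Here is what the calculation found. OrbMol v2 aims to copy ωB97M-V/def2-TZVPD; a small network taught at that level on similar steps corrected the electronic energies. Zero-point energy is missing from the electronic energies, and a hydrogen moves in this step. Gas-phase electronic energy is meant, measured from the starting form. The answer to your question is a climb of 12.7 kcal/mol to the saddle point. The path was traced from one initial conformer. The guess for the barrier, 12.0 kcal/mol, lay 0.7 kcal/mol too low. The end lies 2.2 kcal/mol below the start, which leaves an activation barrier of 14.9 kcal/mol for the way back. The guess for the end minus the start, 4.0 kcal/mol, turned out 6.2 kcal/mol too high.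

Now follow the metal and the alkene. C1-C3 measures 1.43 Å at the saddle, against 1.40 Å in the reactant form and 1.53 Å in the product form. Rh4-C3 is 2.28 Å in the transition state, and Rh4-C1 is 2.27 Å in the transition state. Rh4-C2 is 1.93 Å in the reactant form and 1.97 Å at the transition state. Last comes the moving hydrogen. Rh4-H4 runs from 1.55 Å in the reactant form to 1.64 Å in the transition structure. The forecast of 1.65 Å for Rh4-H4 in the transition structure lay 0.01 Å too long. C3-H4 passes from 1.46 Å at the transition state to 1.09 Å in the product form. The angle Rh4-H4-C3 is 94° at the transition state. For C3-H4 at the saddle point the forecast came to 1.70 Å, 0.24 Å too long.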